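The exam question asks for the step `C[N:6]=[N+:1]=[N-:7].CC(=O)[C:9]#[CH:5]>>CC(=O)[c:9]1[n:7][n:1][n:6](C)[cH:5]1` to be traced from the reactant end to the product end, with the height of its barrier.

The bonds change in a ring of five atoms: N6, N1 and N7 of the azide `C[N:6]=[N+:1]=[N-:7]`, and C9 and C5 of the alkyne `CC(=O)[C:9]#[CH:5]`. The step drawn here, read from left to right, is a 1,3-dipolar cycloaddition of an azide to an alkyne. In the azide, N6 carries the methyl group, N1 is the central nitrogen with the formal positive charge, and N7 is the terminal nitrogen with the formal negative charge. In the alkyne, C9 carries the acetyl group and C5 carries the hydrogen. Two bonds form, N6-C5 and N7-C9. The drawing joins N6 to C5 and N7 to C9, so the nitrogen with the methyl group comes to stand beside the carbon with the hydrogen. The drawn product `CC(=O)[c:9]1[n:7][n:1][n:6](C)[cH:5]1` has a five-membered ring that runs N6, N1, N7, C9, C5, and N6-C5 closes it. N6-N1 and N1-N7 are drawn as double bonds in the azide, and C5-C9 is drawn as a triple bond in the alkyne; all three stand in the ring of the product. Every atom of the two reactants is found in the product.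

For the path itself, unless something else is named, an energy here is an electronic energy at B3LYP-D3(BJ)/def2-SVP in the gas phase and a barrier is counted from the complex of the two partners. By bond order is meant the Wiberg bond order in the IAO basis, by charge the IAO charge.

The two atom pairs to watch are N6 with C5 and N7 with C9. In the calculation, at 25% of the stretch of the path in which the bonds change, the electronic energy at B3LYP-D3(BJ)/def2-SVP in the gas phase is 17.2 kcal/mol above the complex of the two partners, with N6-C5 at 2.12 Å (bond order 0.27), N7-C9 at 2.40 Å (0.18).

Where does the transition state lie? The transition state lies at 30% of the stretch of the path in which the bonds change.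

How high does it stand? The climb to it comes out as a barrier of 17.5 kcal/mol at B3LYP-D3(BJ)/def2-SVP in the gas phase, in electronic energy, above the complex of the two partners. Beside it stands a barrier of 20.6 kcal/mol at ωB97M-V/def2-TZVP//B3LYP-D3(BJ)/def2-SVP in the gas phase, in electronic energy, above the complex of the two partners.

How far have the two forming bonds changed at that point? At the transition state the two forming bonds stand, on average, at 22% of their change in bond order; under 40% counts as early and over 60% as late, so it is early; the per cent of the stretch measures something else, the place on the way. Along the path the bonds change in one stage.

Next, look again at N6-C5 and N7-C9. At 100% of the stretch of the path in which the bonds change, the electronic energy at B3LYP-D3(BJ)/def2-SVP in the gas phase is 56.0 kcal/mol below the complex of the two partners, with N6-C5 at 1.39 Å (bond order 1.22), N7-C9 at 1.41 Å (1.26). The point at 100% of that stretch is not the path's end: its energy stands 18.8 kcal/mol above the minimum at the product end of the path. The step has a reaction energy of -74.8 kcal/mol at B3LYP-D3(BJ)/def2-SVP in the gas phase, in electronic energy, between the minima at the two ends of the path.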